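In `O=[S:6]1(=O)[CH2:9][CH:7]=[CH:4][C@@H:8]1c1ccoc1>>O=[S:6]=O.c1cc(/[CH:8]=[CH:4]/[CH:7]=[CH2:9])co1`, two carbons sit on the sulfonyl sulfur S6: C8 bears a furyl group and one hydrogen and is the stereocentre of the reactant, and C9 is a methylene carbon with two hydrogens. The step drawn here, read from left to right, is a cheletropic loss of sulfur dioxide from a 3-sulfolene to a diene. The reactant is a five-membered cyclic sulfone. Its ring runs from S6 through C9, C7, C4 and C8 back to S6, with two oxygens on the sulfur and a carbon-carbon double bond between C7 and C4, each of which carries one hydrogen. The product side holds two separate molecules. One is sulfur dioxide, `O=[S:6]=O`, in which S6 is bonded to oxygen alone. The other is the open-chain diene `c1cc(/[CH:8]=[CH:4]/[CH:7]=[CH2:9])co1`, a chain of four carbons in the order C9, C7, C4, C8, with a methylene end at C9 and the furyl group on C8. Its C4-C8 double bond is drawn trans, and C8 is no stereocentre on this side. Two bonds break: C9-S6 and C8-S6. No new bond joins atoms that stand apart in the reactant. C9-C7 rises to a double bond, C4-C8 rises to a double bond, and C7-C4 drops to a single bond. The energies are electronic, in the gas phase; both levels are run on one set of geometries, from B3LYP-D3(BJ)/def2-SVP; a reaction energy is the difference between the separate, relaxed molecules of the two sides. For this step the calculation gives a reaction energy of 11.4 kcal/mol at M06-2X/def2-TZVP and of 12.8 kcal/mol at ωB97M-V/def2-TZVP, a shift of +1.4 kcal/mol. For this class (493 counted steps), the shift has its median at +0.8 kcal/mol; +0.4 kcal/mol to +1.5 kcal/mol holds eight of ten; among those counted, this step lies inside that span. As to a further step of the class, the class's rule gives its reaction energy at ωB97M-V/def2-TZVP as the one at M06-2X/def2-TZVP plus 0.8 kcal/mol, usually to within 0.7 kcal/mol, that span's farthest reach from its median; the margin is on the shift between the two levels alone, not on how accurate either level is. Worked on this step, 11.4 kcal/mol plus 0.8 kcal/mol makes 12.2 kcal/mol, against 12.8 kcal/mol at ωB97M-V/def2-TZVP, 0.6 kcal/mol away, inside the margin.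

How often such an estimate holds was counted on some computed cases of the class; for further cases it may hold less often.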